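A: In this one step, where does the hydroxyl hydrogen of the substrate stand at the transition state, and what is the barrier?

B: Draw it for me, and then we can ask about each atom in turn.

A: The step as drawn is `Cc1c(O)cc2c(c1)C(=O)[C@](C=C2C)([OH:5])C(C)C.c1c(cc[n+:7]([C:3](=O)C(C)C)c1)N1CCCC1.CC(C(=O)[O-:4])C>>C(C)([C:3](=O)[O:5][C@@]1(C(C)C)C=C(C)c2cc(O)c(C)cc2C1=O)C.[OH:4]C(=O)C(C)C.N1(CCCC1)c1cc[n:7]cc1`. As drawn, the step is an acyl transfer from an acyl pyridinium ion to an alcohol, with a carboxylate taking the proton.

B: Which bonds change?

A: At the acyl carbon, O5-C3 forms and C3-N7 breaks. At the hydrogen, O5-H5 breaks and H5-O4 forms.

B: What stands around those atoms?

A: C3 carries an isopropyl group and a carbonyl oxygen besides N7. N7 is the ring nitrogen of the isobutyryl pyrrolidinopyridinium and bears the formal positive charge, with the pyrrolidine ring on the carbon para to it. O4 belongs to the isobutyrate and bears the formal negative charge. O5 sits on a ring carbon that also bears an isopropyl group, the ketone carbonyl and an alkene carbon. The substrate has a second hydroxyl group on its benzene ring, and no bond of that group changes.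

B: Then these are the open questions. Is H5 nearer to O5 or to O4 at the saddle? How much of the bond between C3 and N7 remains there? Begin with the two bonds that break: how long are they among the reactants?

A: The computation gives a C3-N7 separation of 1.45 Å at the path's start and O5-H5 at 1.01 Å in the path's first minimum.

B: And at the saddle point?

A: The optimised structure has 1.98 Å for O5-C3 and 1.02 Å for H5-O4 and 1.53 Å for C3-N7 and 1.62 Å for O5-H5 at the saddle.

B: Does the bonding there give the same answer for H5?

A: On that, GFN2-xTB gave the Wiberg bond orders. The transition state has an H5-O4 bond order of 0.72 at the saddle point and an O5-H5 bond order of 0.10. Around C3 it has an O5-C3 bond order of 0.36 and a C3-N7 bond order of 0.82.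

B: What are the lengths of the two new bonds in the products?

A: In the computed structures we find O5-C3 measuring 1.35 Å at the product end and H5-O4 at 0.98 Å at the product end.

B: Now the energy. How high is the barrier?

A: Barriers count from the minimum at the start of the path, in gas-phase electronic energy; at the start of the path the molecules lie together as a single complex. The source of both energies and geometries is OrbMol v2, a neural network potential. The potential aims to copy ωB97M-V/def2-TZVPD. Every electronic energy includes a correction from a small network trained on related steps at the potential's target DFT level. The calculation puts this step at an 11.4 kcal/mol barrier. Just one starting conformer and arrangement of the partners was followed.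

B: And the energy of the step as a whole?

A: For that we have a -18.2 kcal/mol reaction energy, between the two end minima, with the products together as one complex. Zero-point energy is left out of the electronic energies, and a hydrogen moves in this step. Not drawn is a hydrogen bond at the end, from the former H5 to a carbonyl oxygen (three bonds from O5). At the end of this path the pyridine has left the carbon; a shallow tetrahedral adduct on the way is not ruled out at the reference level.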